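I start where the forecaster started, with the reaction as drawn: `c1ccc(c(cc1)=O)N1CC[N:8]([C@@H]([C@H](O)C)C)CC1.C=C[CH2:5][Br:9]>>N1(c2c(=O)ccccc2)CC[N+:8]([CH2:5]C=C)([C@@H]([C@H](O)C)C)CC1.[Br-:9]`. In kind, the step is a halide displacement at carbon by a tertiary amine. The substrate holds N8, and the allyl bromide holds C5 and Br9. N8-C5 forms and C5-Br9 breaks.

The forecaster reasoned that two neutral partners would have to separate charge here. It thought that this separation would be the main cost of the step. The forecaster argued that the vinyl group next to C5 would lower the barrier relative to a simple alkyl bromide. The forecaster judged N8 a fairly good nucleophile. It reasoned that the lone pair on N8 would not be delocalised. Against that, the branched substituent on N8 should add a cost as N8 nears C5. The forecaster thought the hydroxyl group might stabilise the departing bromide. The forecaster concluded that the cost and the help had to be balanced in one figure for the barrier.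

Then the lengths. The forecaster expected C5-Br9 to be stretched beyond its normal length, since charge separation would have to develop before the energy could fall. The forecaster pictured N8-C5 as clearly longer than the final bond, and it reasoned that the substituent on N8 would keep that distance from being shorter.

So I have three things to check: the barrier, N8-C5 and C5-Br9. I take them one at a time and add no value of my own.

Now I turn to the calculation. The neural network potential OrbMol v2 produced energies and coordinates. The measure is gas-phase free energy (298 K, 1 atm, low modes after Grimme), from the complex of the two partners, unless said otherwise. I ask about the energy before anything else. How high is the climb? The calculation yields a 30.9 kcal/mol barrier. The blind forecast of 19.0 kcal/mol for the barrier ended up 11.9 kcal/mol too low. The path started from one initial conformer.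

Next I want the transition state itself. Charges and Wiberg bond orders are those of GFN2-xTB. Between the two partners, the substrate has given up charge at the transition state, and the allyl bromide has taken up charge at the saddle point.

I take the new bond now. Two distances frame it: an N8-C5 distance of 1.53 Å at the product end of the path and an N8-C5 distance of 1.97 Å at the saddle point. The guess of 2.08 Å for N8-C5 came out 0.11 Å too long. The calculation adds a bond order of 0.38 for N8-C5.

I turn to the bond that breaks. Here I find a bond order of 0.41 for C5-Br9. Its two distances are a C5-Br9 distance of 1.97 Å in the path's first minimum and a C5-Br9 distance of 2.59 Å at the saddle. The forecast of 2.48 Å for C5-Br9 lay 0.11 Å too short. The potential was trained to match ωB97M-V with def2-TZVPD.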